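`CCOC(=O)[C:10]1=[CH:3][CH2:4][S:5](=O)(=O)[CH2:2][CH:9]=[C:6]1C>>CCOC(=O)/[C:10]([CH:3]=[CH2:4])=[C:6](\C)[CH:9]=[CH2:2].O=[S:5]=O`

`CC[C:10]1=[CH:3][CH2:4][S:5](=O)(=O)[CH2:2][CH:9]=[C:6]1C>>CC/[C:10]([CH:3]=[CH2:4])=[C:6](\C)[CH:9]=[CH2:2].O=[S:5]=O`

The two reactions drawn here belong to one class: read from left to right, each is a cheletropic loss of sulfur dioxide from a 2,7-dihydrothiepine 1,1-dioxide to a hexa-1,3,5-triene whose middle double bond is cis along the chain.

What stays the same in both reactions is the seven-membered ring and the bonds that change in it. In the ethoxycarbonyl member and in the ethyl member alike, the ring runs from C10 through C3, C4, S5, C2, C9 and C6 back to C10, and it holds one sulfur atom and six carbon atoms. S5 bears two doubly bonded oxygen atoms and stands between the methylene carbons C4 and C2. The ring has two carbon-carbon double bonds, C3-C10 and C6-C9, and C6 bears a methyl group.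

Two bonds break, C4-S5 and C2-S5, and S5 leaves with both of its oxygen atoms. The remaining six ring atoms stay linked as an open chain from C4 through C3, C10, C6 and C9 to C2. In that chain, C3-C10 and C6-C9 each drop to a single bond, while C4-C3, C10-C6 and C9-C2 each rise to a double bond.

The one group that is changed stands on C10: an ethoxycarbonyl group in the ethoxycarbonyl member, an ethyl group in the ethyl member. C10 holds neither of the breaking bonds. It is bonded to C3 and C6; C3 stands between it and C4, and C6 and C9 stand between it and C2. Both of its ring bonds change order.

Each reaction has two products: sulfur dioxide and the open-chain triene, whose ends are the methylene carbons C4 and C2.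

Two barriers that lie 1.0 kcal/mol or less apart count as too close to call; a barrier means, for both members, the height above the reactant at its lowest located minimum; every barrier below is an electronic energy in the gas phase; the energies at both levels rest on the geometries optimised at B3LYP-D3(BJ)/def2-SVP.

For the ethoxycarbonyl member the barrier at M06-2X/def2-TZVP is 36.8 kcal/mol, for the ethyl member it is 37.9 kcal/mol; between the two lies a gap of 1.1 kcal/mol, the ethoxycarbonyl member being the lower.

At ωB97M-V/def2-TZVP, the ethoxycarbonyl member has a barrier of 39.8 kcal/mol and the ethyl member one of 40.8 kcal/mol; the gap, 1.0 kcal/mol, is too close to call.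

From M06-2X/def2-TZVP to ωB97M-V/def2-TZVP the ethoxycarbonyl member's barrier moves by +3.0 kcal/mol and the ethyl member's by +2.9 kcal/mol; the gap, the ethyl member's barrier less the ethoxycarbonyl member's, goes from +1.1 kcal/mol to +1.0 kcal/mol: a move of 0.1 kcal/mol.

Over 128 counted pairs, made of 92 reactions of this class, the median size of a barrier's move is 2.8 kcal/mol, that of a gap's move 0.1 kcal/mol; 0.2 kcal/mol or less holds for eight of ten gaps; of the 71 pairs whose gap is called at M06-2X/def2-TZVP, the order is kept at ωB97M-V/def2-TZVP by 66, turned round by none and too close to call for 5; this pair is one of those counted.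

Turning to a further pair of the class, take the gap at M06-2X/def2-TZVP as the estimate of the gap at ωB97M-V/def2-TZVP, usually to within 0.2 kcal/mol; the barriers themselves move at least twice as far: 2.8 kcal/mol in the median against 0.1 kcal/mol; the 0.2 kcal/mol comes from the spread of the gaps' moves and holds nothing of the error of either level.

For this pair the gap's move is 0.1 kcal/mol: within the 0.2 kcal/mol of eight in ten; the order of the two is called at M06-2X/def2-TZVP and too close to call at ωB97M-V/def2-TZVP.

How often such an estimate holds was counted on some computed cases of the class; for further cases it may hold less often.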